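`Br[c:3]1[cH:7][cH:2]o[cH:8]1.C[N:9]=[O:6]`

The ring of reacting atoms has six members, the furan carbons C2, C7, C3 and C8 plus N9 and O6 of the nitroso group, as drawn in `Br[c:3]1[cH:7][cH:2]o[cH:8]1.C[N:9]=[O:6]>>C[N:9]1[C@@H:2]2O[C@@H:8]([C:3](Br)=[CH:7]2)[O:6]1`. As drawn, from left to right, this step is a hetero-Diels-Alder reaction of a diene with a heterodienophile. The diene is `Br[c:3]1[cH:7][cH:2]o[cH:8]1`, a furan with bromine on C3; C2 and C8 are the two carbons bonded to the furan oxygen, and each carries one hydrogen. The heterodienophile is `C[N:9]=[O:6]`, nitrosomethane, with a methyl group on N9. The product side holds one molecule, `C[N:9]1[O:6][C@H:8]2O[C@@H:2]1[CH:7]=[C:3]2Br`, a bridged bicycle in which the furan oxygen spans C2 and C8. Its new bonds are C2-N9 and C8-O6: nitrogen lands on the carbon whose neighbour C7 carries hydrogen, oxygen on the carbon next to the bromine-bearing C3. No bond is lost outright. C2-C7 drops to a single bond, C3-C8 drops to a single bond, N9-O6 drops to a single bond, and C7-C3 rises to a double bond. In this class two molecules become one; a single level serves throughout, B3LYP-D3(BJ)/def2-SVP in the gas phase, for geometries and harmonic frequencies too; both reaction energies are differences between the separate, relaxed molecules of the two sides, product side less reactant side; free energies are for ideal gases at 298.15 K, each species at 1 atm. This step's reaction energy: -5.3 kcal/mol in electronic energy, 12.2 kcal/mol in free energy; the correction is +17.5 kcal/mol. By itself the entropy term is +14.8 kcal/mol: of two molecules' translation and rotation only one molecule's is left in the product; the rest of the correction, +2.7 kcal/mol, is zero-point energy and thermal enthalpy. For the 22,021 computed steps of whatever class in which two molecules become one, the largest with 28 non-hydrogen atoms, the median correction is +18.1 kcal/mol, four in five from +16.1 kcal/mol to +19.7 kcal/mol; without a class to go by, the estimate is the electronic reaction energy plus 18.1 kcal/mol, give or take 2.0 kcal/mol. The margin is too narrow for some kinds of joining, though, whose correction is only about 15 kcal/mol. Among 648 counted steps of this class the median correction is +18.7 kcal/mol; +17.1 kcal/mol to +19.4 kcal/mol holds four in five; this step lies inside that range. To estimate the reaction energy in free energy of a further step of this class, add 18.7 kcal/mol to its electronic reaction energy and allow 1.6 kcal/mol, that range's farthest reach from its median; both margins are on the correction between the two kinds of energy, neither on the level's own error. This step by the coarser rule: 12.8 kcal/mol, against 12.2 kcal/mol from the calculation, a gap of 0.6 kcal/mol, inside that rule's margin of 2.0 kcal/mol. The class's rule, worked likewise: -5.3 kcal/mol plus 18.7 kcal/mol gives 13.4 kcal/mol, 1.2 kcal/mol from the computed 12.2 kcal/mol, inside the class's margin of 1.6 kcal/mol; on this step the rule by the count of molecules is the closer of the two.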